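In `Fc1ccc([C@@H:4]([CH:3]=[CH2:2])[O:1][C:9](C(F)(F)F)=[NH:8])cc1>>Fc1ccc(/[CH:4]=[CH:3]\[CH2:2][NH:8][C:9](C(F)(F)F)=[O:1])cc1`, the bond N8-C2 has to be made and the bond O1-C4 has to be broken. The step drawn here, read from left to right, is a [3,3]-sigmatropic rearrangement of an allylic imidate to an amide (the Overman type). The reactant `[CH2:2]=[CH:3][C@@H:4]([O:1][C:9](=[NH:8])C(F)(F)F)c1ccc(F)cc1` is built around a chain of six atoms, running N8, C9, O1, C4, C3, C2. N8 is an imine nitrogen: it carries one hydrogen and is doubly bonded to C9. C9 also holds the trifluoromethyl group and a single bond to O1, the oxygen that links this imidate carbon to the allylic carbon C4. C4 is a stereocentre as drawn, with a hydrogen, a para-fluorophenyl group, O1 and a vinyl group as its four substituents. The vinyl group supplies C3, a methine carbon, and C2, a terminal methylene carbon, joined by a double bond. The two ends of the chain, N8 and C2, are unconnected in the reactant. Along the chain, C9-O1 rises to a double bond, C4-C3 rises to a double bond, N8-C9 drops to a single bond and C3-C2 drops to a single bond. At the saddle point the six reacting atoms form a ring, a chair. The product `[O:1]=[C:9]([NH:8][CH2:2]/[CH:3]=[CH:4]\c1ccc(F)cc1)C(F)(F)F` is an open-chain trifluoroacetamide. Its N8 keeps one hydrogen and now bears the methylene carbon C2, its C9 is a carbonyl carbon, and its new alkene is drawn Z, with the para-fluorophenyl group on C4, which is no stereocentre. Counted from the reactant at its lowest located minimum: electronic energies, gas phase, geometries from B3LYP-D3(BJ)/def2-SVP throughout. This step's barrier is 28.9 kcal/mol at B3LYP-D3(BJ)/def2-SVP and 35.6 kcal/mol at ωB97M-V/def2-TZVP: it moves by +6.7 kcal/mol. Among the 85 steps of its class computed alike the median move is +5.4 kcal/mol; between +4.3 kcal/mol and +6.4 kcal/mol lie eight of ten: this step lies over the upper end of that span. A next step of this class computed alike: its barrier at B3LYP-D3(BJ)/def2-SVP plus the class's median, give or take 1.1 kcal/mol, is what to expect at ωB97M-V/def2-TZVP: it held in eight of ten or more of these steps. For this step the sum is 34.3 kcal/mol and the barrier at ωB97M-V/def2-TZVP 35.6 kcal/mol: 1.3 kcal/mol apart, outside the allowance; without the median added the miss is 6.7 kcal/mol; this step is one of the 85 steps counted.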